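`[BH3-:5][NH3+:3].C/[CH:4]=[N:2]/C>>[BH2:5][NH2:3].C[CH2:4][NH:2]C`

`[BH3-:5][NH3+:3].COC(OC)/[CH:4]=[N:2]/C>>[BH2:5][NH2:3].COC(OC)[CH2:4][NH:2]C`

The pair shown is made of two reactions of a single class: each time, from left to right as drawn, a transfer of two hydrogens from an amine borane to an imine.

The amine borane `[BH3-:5][NH3+:3]` stands on the left-hand side of both reactions, and `[BH2:5][NH2:3]`, which no longer carries H3 and H5, stands on the right-hand side of both. As drawn, B5 has a formal negative charge and N3 a formal positive charge on the left-hand side, and neither atom has a formal charge on the right-hand side. Beside the amine borane stands an imine: `C/[CH:4]=[N:2]/C` in the methyl member and `C/[N:2]=[CH:4]/C(OC)OC` in the dimethoxymethyl member. Opposite it, on the right-hand side, stands the amine `C[CH2:4][NH:2]C` in the methyl member and the amine `C[NH:2][CH2:4]C(OC)OC` in the dimethoxymethyl member. In both members the right-hand side has two bonds that the left-hand side has not, H3-N2 and H5-C4, and two bonds are gone, H3-N3 and B5-H5. C4-N2, drawn double on the left-hand side, drops to a single bond. The one group that is changed is the group on C4: a methyl group in the methyl member, a dimethoxymethyl group in the dimethoxymethyl member. On both sides of each reaction that group sits directly on C4, an atom whose bonds change. The two methoxy groups of the dimethoxymethyl group stand further off, on the carbon bonded to C4, and no bond of theirs changes.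

Only the level changes; the reaction energies stay electronic and in the gas phase; either member's reaction energy is a difference between the separate, relaxed molecules of the two sides: right-hand side less left-hand side; lower means more negative or less positive, and a lower member is named only where the two differ by more than 1.0 kcal/mol; the same structures, those optimised at B3LYP-D3(BJ)/def2-SVP, are used at both levels.

The methyl member has a reaction energy of -26.3 kcal/mol at B3LYP/def2-SVP, the dimethoxymethyl member one of -30.3 kcal/mol: the dimethoxymethyl member is lower in reaction energy by 4.0 kcal/mol.

At B3LYP-D3(BJ)/def2-SVP the methyl member shows a reaction energy of -26.5 kcal/mol, the dimethoxymethyl member one of -31.0 kcal/mol: a difference of 4.5 kcal/mol, and the dimethoxymethyl member lies lower.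

Run the dimethoxymethyl member's reaction forwards and the methyl member's backwards, on paper: the energy of that exchange is the dimethoxymethyl member's reaction energy less the methyl member's.

As the level changes, the methyl member's reaction energy shifts by -0.2 kcal/mol, the dimethoxymethyl member's by -0.7 kcal/mol; that takes the difference from -4.0 kcal/mol to -4.5 kcal/mol: a change of 0.5 kcal/mol.

Within the class (152 counted pairs from 126 reactions), a reaction energy shifts by 0.3 kcal/mol in the median, a difference by 0.2 kcal/mol (sizes only); eight in ten differences change by 0.7 kcal/mol at most; a lower member is named at B3LYP/def2-SVP in 98 pairs; at B3LYP-D3(BJ)/def2-SVP that member stays lower in 90, gives way in none, and the call is too close in 8; the pairs counted for the class include this pair.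

In the case of one more pair from this class, the difference at B3LYP/def2-SVP is kept as the estimate at B3LYP-D3(BJ)/def2-SVP, with 0.7 kcal/mol either way covering eight cases out of ten; of the 98 ranked pairs the ranking survives in 90; a difference changes by 0.2 kcal/mol in the median, a reaction energy on its own shifts by 0.3 kcal/mol: more, though not twice as much; the counts compare one setting with the other and give no verdict on either level.

Held against that rule, this pair's difference changes by 0.5 kcal/mol, within the rule's 0.7 kcal/mol; and the dimethoxymethyl member keeps the lower reaction energy from B3LYP/def2-SVP to B3LYP-D3(BJ)/def2-SVP.

How often such an estimate holds was counted on some computed cases of the class; for further cases it may hold less often.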